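The forecaster thought of the trifluoromethyl group before anything else. I write the drawing down: `FC(F)(F)[C:5]#[N+:4][O-:8].C[C:2](c1ccncc1)=[CH2:1]>>C[C@:2]1(c2ccncc2)[O:8][N:4]=[C:5](C(F)(F)F)[CH2:1]1`. As drawn, from left to right, this step is a 1,3-dipolar cycloaddition of a nitrile oxide to an alkene. Partner A is `[O-:8][N+:4]#[C:5]C(F)(F)F`, which bears N4, C5 and O8, and partner B is `[CH2:1]=[C:2](C)c1ccncc1`, which bears C1 and C2.

I read the atoms. C5 bears the trifluoromethyl group. C5 is triple-bonded to N4, and N4 carries O8. C2 bears a methyl group and the pyridine ring. C1 is the bare methylene end of the double bond. Two bonds must form: C5-C1 and O8-C2. C1-C2 drops to a single bond, and C5-N4 drops to a double bond. The new ring holds five atoms: C1, C2, O8, N4 and C5.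

I follow the forecaster from here. The forecaster reasoned that the trifluoromethyl group would draw electron density away and lower the frontier orbitals of partner A. It reasoned that partner A should then be the electron-poor partner. The forecaster expected the methyl and the pyridyl ring to leave C1 as the nucleophilic end. It expected C1 to be open to attack and C2 to be harder to reach. The forecaster argued that the oxygen terminus would be the more distant partner and mistook it for the softer one, though oxygen is usually counted the harder end of a nitrile oxide. It concluded that C5-C1 would form ahead of O8-C2 and that O8-C2 would stay noticeably longer at the transition state. The forecaster pictured both new bonds still long at that point and the ring still unclosed. It concluded that the transition state would be early. The forecaster expected the trifluoromethyl group to help the barrier. It expected the two substituents on C2 to raise the barrier somewhat.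

Now I turn to the calculation, and I start with the orbitals. Partner A has the HOMO of partner A at -8.3 eV at B3LYP-D3(BJ)/def2-SVP and the LUMO of partner A at -1.0 eV at B3LYP-D3(BJ)/def2-SVP. Partner B has the HOMO of partner B at -6.8 eV at B3LYP-D3(BJ)/def2-SVP and the LUMO of partner B at -1.5 eV at B3LYP-D3(BJ)/def2-SVP. Which pairing comes closest? The gap from the HOMO of partner B to the LUMO of partner A at B3LYP-D3(BJ)/def2-SVP, 5.8 eV, is smaller than the gap from the HOMO of partner A to the LUMO of partner B at B3LYP-D3(BJ)/def2-SVP, 6.9 eV.

Next I take the saddle point itself. It has a single imaginary frequency of 372i cm-1. The path has a single stage. C5-C1 makes up 76% of the stretching of the two forming bonds in the imaginary mode, and O8-C2 makes up 24% of the stretching of the two forming bonds in the imaginary mode.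

I take the carbon end of the ring closure now. The optimised structure has a C5-C1 distance of 2.18 Å at the transition state. The forecast of 2.18 Å for C5-C1 was exactly right, which counts as a hit. The oxygen end comes next, with an O8-C2 distance of 2.67 Å. The forecast of 2.50 Å for O8-C2 was 0.17 Å too short. For scale, I look at the finished ring, which has a C5-C1 distance of 1.50 Å at the product end of the path and an O8-C2 distance of 1.47 Å.

Distances done. I move on to bond orders. Bond orders are Wiberg bond orders in the IAO basis and charges are IAO charges, at B3LYP-D3(BJ)/def2-SVP. The new bonds stand at C5-C1 with a bond order of 0.29 at the transition state and O8-C2 with a bond order of 0.13. The old framework has C5-N4 with a bond order of 2.08, C1-C2 with a bond order of 1.60 and O8-N4 with a bond order of 1.48. C5-C1 has covered 29% of the way to its product bond order, and O8-C2 has covered 15% of the way to its product bond order. The two forming bonds have made 22% of their change in bond order on average. Where does that put the saddle point on the path? The blind forecast that the transition state would be early holds: the saddle point is early. Along the path O8-C2 lags behind C5-C1.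

Charge is my next check. Partner A has taken up 0.08 e of charge at the transition state, and partner B has given up 0.08 e of charge at the transition state. For C5 I compare -0.07 e on C5 at the reactant end of the path with -0.05 e on C5 at the transition state. For C2 I compare 0.02 e on C2 at the reactant end of the path with 0.05 e on C2 at the transition state.

Energy comes last. Unless something else is named, barriers are counted from the separated molecules and given in electronic energy with zero-point energy, in the gas phase, at ωB97M-V/def2-TZVP//B3LYP-D3(BJ)/def2-SVP. Between the two ends of the step stands a -54.2 kcal/mol reaction energy in electronic energy with zero-point energy between the separate, relaxed molecules of the two sides at ωB97M-V/def2-TZVP//B3LYP-D3(BJ)/def2-SVP in the gas phase. How high is the climb? The computed answer is a barrier of 10.1 kcal/mol in electronic energy with zero-point energy above the separated molecules at ωB97M-V/def2-TZVP//B3LYP-D3(BJ)/def2-SVP in the gas phase. The blind forecast of 12.0 kcal/mol for the barrier in electronic energy with zero-point energy above the separated molecules at ωB97M-V/def2-TZVP//B3LYP-D3(BJ)/def2-SVP in the gas phase was 1.9 kcal/mol too high, which counts as a hit.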